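The structures as drawn are `c1c(N2C[C@H]3CC[C@@H](CC2)N3C)c[n:5]nc1.c1(ccc([CH2:8][Br:3])cc1)F>>C1C[C@@H]2CN(c3c[n+:5]([CH2:8]c4ccc(F)cc4)ncc3)CC[C@H]1N2C.[Br-:3]`. The forecaster's first thought was that two neutral partners would become an ion pair, with only the electrostatics of the pair to help the separating charges. What happens here is a substitution of halide by the ring nitrogen of a pyridine-type ring. From the structures alone, the ring nitrogen N5 should attack the benzylic carbon C8 from the back side and expel bromide. The forecaster reasoned that this charge separation would raise the cost of the step. The benzylic carbon was thought to lower that cost, because the aromatic ring should conjugate with the nearly planar carbon at the saddle point. The carbon-bromine bond was expected to be weak, and the para fluorine should have a small net effect. On the nucleophile side, the forecaster judged a pyridazine nitrogen to be intrinsically a modest base. The lone pair of the neighbouring ring nitrogen should give some extra push. The forecaster reasoned that the amino substituent would be a strong donor, but that N5 would sit meta to it. Direct help from that donor was thought to go mainly to the other ring nitrogen. The electron-rich ring and the polarizable bicyclic amine should ease the growing positive charge by induction and polarization. Stacking and dipole contacts between the two partners were expected to add somewhat to the barrier. A benzylic substitution should also have a transition state with both the forming and the breaking bond long. The forecaster pictured the carbon-bromine bond stretched beyond its normal length, with bromide largely departing. The forming N5-C8 bond was expected to remain clearly longer than the final bond.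

The source of both energies and geometries is the neural network potential OrbMol v2. Throughout, barriers count from the partners' complex, in gas-phase electronic energy, unless said otherwise. For the height of the step, the computation finds a 27.2 kcal/mol barrier. The blind forecast of 22.0 kcal/mol for the barrier lies 5.2 kcal/mol under the calculated value. GFN2-xTB yielded the Wiberg bond orders and the charges. The two changing bonds show a bond order of 0.39 for N5-C8 at the transition state and a bond order of 0.43 for C8-Br3. The substrate has given up charge at the saddle point, and the fluorobenzyl bromide has taken up charge at the saddle point. The yardstick for the forming bond comes with N5-C8 of length 1.48 Å at the product end of the path. Against that stands N5-C8 measuring 1.92 Å in the transition structure. The guess of 2.05 Å for N5-C8 is 0.13 Å longer than the calculated value. For the bond that breaks, the calculation offers C8-Br3 measuring 1.97 Å at the path's start. Opposite it stands C8-Br3 measuring 2.58 Å at the transition state. The guess of 2.50 Å for C8-Br3 is 0.08 Å shorter than the calculated value. The path began from one initial conformer. The potential stands in for ωB97M-V/def2-TZVPD.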